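Which groups sit on or next to the reacting atoms in `CC(=O)O[C:5]1=[CH:6][C@@H:2](C)[O:9][C:4](=O)[CH2:1]1`? A methyl group and a hydrogen sit on C2, a stereocentre of the six-membered ring. A carbonyl oxygen sits on C4, beside the ring oxygen O9. C1 is a methylene group, and an acetoxy group sits on C5, the alkene carbon next to it.

What stands on the other side? The products are the diene `CC(=O)O[C:5](/[CH:6]=[CH:2]\C)=[CH2:1]` and carbon dioxide, `O=[C:4]=[O:9]`. As drawn, from left to right, this step is a retro-hetero-Diels-Alder loss of carbon dioxide from a 3,6-dihydro-2-pyranone to a diene.

Which bonds are gone? C1-C4 breaks and C2-O9 breaks. These are two single bonds of the ring, which opens and gives up C4 with both its oxygens as a separate molecule.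

Which bonds are new? No two atoms are joined that were apart in the reactant; the new bonds are double bonds between neighbours. C1-C5 rises to a double bond, C6-C2 rises to a double bond, and C5-C6 drops to a single bond. O9-C4 rises to a double bond, so carbon dioxide has two carbon-oxygen double bonds.

What do the ends of the diene carry? C1 ends as its terminal methylene group. At the other end C2, with its methyl group, is a stereocentre no longer: the drawing has the methyl group and C5 cis across C6-C2.

Throughout this class one molecule becomes two; a single level serves throughout, B3LYP-D3(BJ)/def2-SVP in the gas phase, for geometries and harmonic frequencies too; a reaction energy here is the product side's energy less the reactant side's, taken between the separate, relaxed molecules of the two sides; free energies are for ideal gases at 298.15 K, each species at 1 atm. This step has an electronic reaction energy of 5.6 kcal/mol; in free energy it stands at -9.1 kcal/mol: a correction of -14.7 kcal/mol. By itself the entropy term is -12.4 kcal/mol: each of the two products has translation and rotation of its own, where the one reactant had a single share; zero-point energy and thermal enthalpy make up the other -2.3 kcal/mol of the correction. For the 8,144 computed steps of whatever class in which one molecule becomes two, the largest with 24 non-hydrogen atoms, the middle one of the corrections is -15.1 kcal/mol; four in five stay between -17.1 kcal/mol and -13.3 kcal/mol; for a step whose class is not counted, that gives: electronic reaction energy less 15.1 kcal/mol, margin 2.0 kcal/mol. The margin is too narrow for some kinds of splitting, though, which take off about 18 kcal/mol. Set apart as this class, 492 counted steps show a median correction of -14.5 kcal/mol, with -15.2 kcal/mol to -13.7 kcal/mol for four in five; this step's own correction lies inside that range. For a further step of the class: take 14.5 kcal/mol off its electronic reaction energy to obtain the one in free energy; margin 0.8 kcal/mol, that range's farthest reach from its median; the two margins come from how far the corrections scatter; the error of the level itself is in neither. For this step the count of molecules alone leads to -9.5 kcal/mol, the calculation to -9.1 kcal/mol: a gap of 0.4 kcal/mol, inside the count's margin of 2.0 kcal/mol. By the class's rule the estimate is 5.6 kcal/mol less 14.5 kcal/mol, or -8.9 kcal/mol: a gap of 0.2 kcal/mol to the computed -9.1 kcal/mol, inside that rule's margin of 0.8 kcal/mol; on this step the class's rule is the closer of the two.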